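Let us read the board first. In `CC(=O)O[C:2]([CH:7]=[CH2:5])=[CH2:1]` an ester oxygen sits on C2, and C2 is bonded to C1 and to C7. C1 is a methylene end on C2, and C5 is a methylene end on C7. The other molecule, `FC[CH:3]=[O:6]`, has a fluoromethyl group on the carbonyl carbon C3, and O6 is its carbonyl oxygen.

Two new bonds must form between these molecules, and there are two ways to pair the ends. The meta paths join C1 to C3 and C5 to O6, as in `CC(=O)O[C:2]([CH:7]=[CH2:5])=[CH2:1].FC[CH:3]=[O:6]>>CC(=O)O[C:2]1=[CH:7][CH2:5][O:6][C@@H:3](CF)[CH2:1]1`. The para paths join C5 to C3 and C1 to O6, as in `CC(=O)O[C:2]([CH:7]=[CH2:5])=[CH2:1].FC[CH:3]=[O:6]>>CC(=O)O[C:2]1=[CH:7][CH2:5][C@@H:3](CF)[O:6][CH2:1]1`. Each pairing comes as an endo and an exo path, which gives four paths from the same two molecules. On each of them the reacting atoms form a ring of six atoms at the transition state. On each, C3-O6 drops to a single bond, C1-C2 and C5-C7 drop to single bonds, and C2-C7 rises to a double bond.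

What should we expect from the drawing? The forecaster reasoned that the fluoromethyl group would pull density from C3 and leave it the electrophilic end. It expected the ester oxygen to donate into the diene and to concentrate nucleophilic character on C1. The forecaster judged that C5 would be much less enriched. It reasoned that the best matched pairing would join C1 to C3 and let O6 close onto C5. The forecaster argued that the para paths would suffer a mismatch of polarities. The forecaster expected that both meta transition states would lie below both para ones. It guessed that attractive contacts near the ester oxygen would give an endo preference in both regiochemistries. The forecaster expected that the exo-endo gap would be smaller than the meta-para gap. That would make the barriers rise from endo meta through exo meta and endo para to exo para.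

What follows is electronic energy at ωB97M-V/def2-TZVP on geometries from B3LYP-D3(BJ)/def2-SVP in the gas phase, with each barrier counted from the separated molecules, wherever nothing else is named. On the four barriers, the blind forecast that the barriers would rise in the order the endo meta path, the exo meta path, the endo para path and the exo para path holds as far as the calculation tells them apart: in rising order of the barrier in electronic energy above the separated molecules at ωB97M-V/def2-TZVP//B3LYP-D3(BJ)/def2-SVP in the gas phase: the endo meta path, 18.4 kcal/mol; the exo meta path, 21.5 kcal/mol, and the endo para path, 22.3 kcal/mol, about the same; the exo para path, 24.3 kcal/mol.

Between the two meta paths, the endo meta path is favoured over the exo meta path, of the paths computed. In numbers, the barrier in electronic energy above the separated molecules at ωB97M-V/def2-TZVP//B3LYP-D3(BJ)/def2-SVP in the gas phase of the endo meta path lies 3.1 kcal/mol below that of the exo meta path. Across to the para side, the barrier in electronic energy above the separated molecules at ωB97M-V/def2-TZVP//B3LYP-D3(BJ)/def2-SVP in the gas phase of the endo meta path lies 3.9 kcal/mol below that of the endo para path. The four paths show a range of 5.9 kcal/mol between the lowest and the highest value of the barrier in electronic energy above the separated molecules at ωB97M-V/def2-TZVP//B3LYP-D3(BJ)/def2-SVP in the gas phase in the series.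

Now we walk each path to its saddle point. How far has each new bond come there? By bond order is meant the Wiberg bond order in the IAO basis, by charge the IAO charge, at B3LYP-D3(BJ)/def2-SVP. We begin on the meta side, where C1-C3 stands at 52% of its change in bond order at the transition state of the endo meta path, and C5-O6 stands at 30% of its change in bond order. Beside it, C1-C3 stands at 49% of its change in bond order at the transition state of the exo meta path, and C5-O6 stands at 31% of its change in bond order. Between the two new bonds, at the transition state of the endo meta path, C5-O6 is less advanced than C1-C3, and at the transition state of the exo meta path, C5-O6 is less advanced than C1-C3. On the para side, C5-C3 stands at 47% of its change in bond order at the transition state of the endo para path, and C1-O6 stands at 36% of its change in bond order. Next to that, C5-C3 stands at 45% of its change in bond order at the transition state of the exo para path, and C1-O6 stands at 34% of its change in bond order.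

Where do these saddle points sit along the path? For the endo pair, the transition state of the endo meta path is central, and the transition state of the endo para path is central. For the exo pair, the transition state of the exo meta path is early, and the transition state of the exo para path is early.

Then we write charges on the board: C1 with a charge of -0.31 e at the transition state of the endo meta path, C5 with a charge of -0.14 e and C3 with a charge of 0.16 e. Beside them go C5 with a charge of -0.28 e at the transition state of the endo para path, C1 with a charge of -0.16 e and C3 with a charge of 0.15 e.

Finally we turn to the product side: in rising order of the reaction energy in electronic energy between the separate, relaxed molecules of the two sides at ωB97M-V/def2-TZVP//B3LYP-D3(BJ)/def2-SVP in the gas phase: the exo meta path, -31.9 kcal/mol, and the endo para path, -31.0 kcal/mol, and the exo para path, -31.0 kcal/mol, and the endo meta path, -30.9 kcal/mol, about the same.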